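`Brc1ccc([C@@H:6]([CH:5]=[CH2:3])[O:4][C:2]#[N:8])cc1`

Six atoms carry every change in this step: C6, O4, C2, N8, C3 and C5. At the saddle point these reacting atoms form a ring of six atoms. In the reactant `Brc1ccc([C@@H:6]([CH:5]=[CH2:3])[O:4][C:2]#[N:8])cc1` the chain runs from the terminal methylene carbon C3 through C5 to C6, which bears the bromophenyl group and the oxygen O4; O4 in turn holds the cyano carbon C2 with its nitrogen N8.

Which bonds must change to reach `Brc1ccc(/[CH:6]=[CH:5]/[CH2:3][N:8]=[C:2]=[O:4])cc1`? N8-C3 forms and O4-C6 breaks. Around them the multiple bonds are redrawn. C6-C5 rises to a double bond, and C5-C3 drops to a single bond. C2-O4 rises to a double bond, and the triple bond N8-C2 drops to a double bond. The nitrogen end of the cyanate thus ends up on the former methylene carbon, and the alkene now stands next to the bromophenyl ring.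

How high is the saddle point above the reactant, and how does the number depend on the level that is asked? A convention is needed for that: the level is B3LYP-D3(BJ)/def2-SVP in the gas phase and the energies are given in electronic energy, unless something else is named; a barrier is counted from the reactant at its lowest located minimum. The saddle point and the minima on both sides were optimised at this level, and every other level is a single point on those geometries.

What does the geometry's own level give? The calculation finds a barrier in electronic energy above the reactant at its lowest located minimum at B3LYP-D3(BJ)/def2-SVP in the gas phase that comes to 9.1 kcal/mol. The step ends with a -35.2 kcal/mol reaction energy in electronic energy between the separate, relaxed molecules of the two sides at B3LYP-D3(BJ)/def2-SVP in the gas phase.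

What comes out for the related level with the other basis set? The result is a barrier in electronic energy above the reactant at its lowest located minimum at B3LYP/6-31G(d)//B3LYP-D3(BJ)/def2-SVP in the gas phase that comes to 9.4 kcal/mol. In terms of the shift, set against B3LYP-D3(BJ)/def2-SVP, B3LYP/6-31G(d)//B3LYP-D3(BJ)/def2-SVP moves the barrier, counted from the reactant at its lowest located minimum, by 0.3 kcal/mol, which counts as about the same, both in electronic energy in the gas phase.

What does the next level in the list say about the same climb? On the same geometries it yields a barrier in electronic energy above the reactant at its lowest located minimum at PBE0-D3(BJ)/def2-SVP//B3LYP-D3(BJ)/def2-SVP in the gas phase that comes to 12.8 kcal/mol. As a shift, set against B3LYP-D3(BJ)/def2-SVP, PBE0-D3(BJ)/def2-SVP//B3LYP-D3(BJ)/def2-SVP raises the barrier, counted from the reactant at its lowest located minimum, by 3.6 kcal/mol, both in electronic energy in the gas phase.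

And its partner with the other basis set? On those geometries it has a barrier in electronic energy above the reactant at its lowest located minimum at PBE0-D3(BJ)/def2-TZVP//B3LYP-D3(BJ)/def2-SVP in the gas phase that comes to 10.5 kcal/mol. Set against B3LYP-D3(BJ)/def2-SVP, PBE0-D3(BJ)/def2-TZVP//B3LYP-D3(BJ)/def2-SVP raises the barrier, counted from the reactant at its lowest located minimum, by 1.3 kcal/mol, both in electronic energy in the gas phase. Its value for the whole step is a -34.9 kcal/mol reaction energy in electronic energy between the separate, relaxed molecules of the two sides at PBE0-D3(BJ)/def2-TZVP//B3LYP-D3(BJ)/def2-SVP in the gas phase.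

One level remains. It returns a barrier in electronic energy above the reactant at its lowest located minimum at ωB97X-D/def2-TZVP//B3LYP-D3(BJ)/def2-SVP in the gas phase that comes to 13.9 kcal/mol. Set against B3LYP-D3(BJ)/def2-SVP, ωB97X-D/def2-TZVP//B3LYP-D3(BJ)/def2-SVP raises the barrier, counted from the reactant at its lowest located minimum, by 4.8 kcal/mol, both in electronic energy in the gas phase. Outside that comparison, ωB97M-V/def2-TZVP, which benchmarks usually find more accurate, gives this step a barrier of 14.7 kcal/mol and a reaction energy of -28.9 kcal/mol on the same geometries.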